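`[CH2:5]=[N+:4]=[N-:8].C[C:2]([N+](=O)[O-])=[CH2:9]`

On the drawn structures, the reacting atoms of every member carry the same neighbours but one. Diazomethane, `[CH2:5]=[N+:4]=[N-:8]`, brings a methylene carbon, C5, at one end and a terminal nitrogen, N8, at the other, with N4 between them. The alkene has an unsubstituted methylene carbon, C9, and a substituted carbon, C2, and C2 bears a methyl group in all four members. The one remaining place on C2 holds the group that varies. For the nitro member the step is written `[CH2:5]=[N+:4]=[N-:8].C[C:2]([N+](=O)[O-])=[CH2:9]>>C[C@@:2]1([N+](=O)[O-])[N:8]=[N:4][CH2:5][CH2:9]1`, and the other members differ from it at that one place.

Two bonds form, C5-C9 and N8-C2, and the reacting atoms make a ring of five atoms at the transition state. C5-N4 drops to a single bond, and so does C9-C2.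

The members fall into three sets by the atom bonded to C2. In the nitro member, `C=C(C)[N+](=O)[O-]`, it is a nitrogen with a formal positive charge. In the acetyl member, `C=C(C)C(C)=O`, and the dimethylcarbamoyl member, `C=C(C)C(=O)N(C)C`, it is a carbonyl carbon, which carries a methyl group in the first and a nitrogen bearing two methyl groups in the second. In the trimethylsilyl member, `C=C(C)[Si](C)(C)C`, it is a silicon with three methyl groups.

From these structures the forecaster reasoned that diazomethane would act as the electron-rich partner. The group on C2 should then matter through how well it pulls electron density out of the double bond, and the stronger acceptor should give the lower barrier. The nitro group was expected to be the strongest acceptor of the four and to give the lowest barrier. The acetyl group should come next, as a good acceptor weaker than nitro. The forecaster argued that the nitrogen lone pair of the dimethylcarbamoyl group would feed density back into the carbonyl, and that this member should sit above acetyl. The trimethylsilyl group should withdraw nothing by conjugation, and it was expected to leave the double bond least activated and to give the highest barrier.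

Barriers come next. What follows is electronic energy at ωB97M-V/def2-TZVP on geometries from B3LYP-D3(BJ)/def2-SVP in the gas phase wherever nothing else is named, with each barrier counted from the separated molecules. The blind forecast that the barriers would rise in the order the nitro member, the acetyl member, the dimethylcarbamoyl member and the trimethylsilyl member holds: in rising order of the barrier in electronic energy above the separated molecules at ωB97M-V/def2-TZVP//B3LYP-D3(BJ)/def2-SVP in the gas phase: the nitro member, 9.4 kcal/mol; the acetyl member, 11.1 kcal/mol; the dimethylcarbamoyl member, 13.6 kcal/mol; the trimethylsilyl member, 14.7 kcal/mol. These four values cover a range of 5.3 kcal/mol between the lowest and the highest value of the barrier in electronic energy above the separated molecules at ωB97M-V/def2-TZVP//B3LYP-D3(BJ)/def2-SVP in the gas phase in the series.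

What else changes from member to member? One quantity to ask about is the reaction energy of the whole step. In rising order of the reaction energy in electronic energy between the separate, relaxed molecules of the two sides at ωB97M-V/def2-TZVP//B3LYP-D3(BJ)/def2-SVP in the gas phase: the trimethylsilyl member, -40.0 kcal/mol, and the dimethylcarbamoyl member, -39.2 kcal/mol, and the nitro member, -39.2 kcal/mol, about the same; the acetyl member, -37.9 kcal/mol.

The structure of the saddle point is the next question, and charges will join it. The charges are IAO charges and the bond orders are of Wiberg's kind, in the IAO basis, at B3LYP-D3(BJ)/def2-SVP. The transition state is early in all four members. How long are the two forming bonds at that point? In rising order of the length of C5-C9 at the transition state: the dimethylcarbamoyl member, 2.13 Å, and the nitro member, 2.15 Å, and the acetyl member, 2.16 Å, about the same; the trimethylsilyl member, 2.21 Å. For the second forming bond, in rising order of the length of N8-C2 at the transition state: the trimethylsilyl member, 2.39 Å; the dimethylcarbamoyl member, 2.47 Å, and the nitro member, 2.48 Å, and the acetyl member, 2.50 Å, about the same. Of the nitro member the calculation adds that C5-C9 is further along than N8-C2 at the transition state of the nitro member.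

Charges at that point are the remaining quantity. For N8, in rising order of the charge on N8 at the transition state: the trimethylsilyl member, -0.11 e; the acetyl member, -0.08 e, and the dimethylcarbamoyl member, -0.08 e, and the nitro member, -0.06 e, about the same. The atom that carries the varied group comes now. In rising order of the charge on C2 at the transition state: the trimethylsilyl member, -0.28 e; the dimethylcarbamoyl member, -0.09 e, and the acetyl member, -0.08 e, about the same; the nitro member, 0.00 e.

Does the charge on C2 go along with the barrier?

Among the four members, in every pair that differs in both, the lower barrier in electronic energy above the separated molecules at ωB97M-V/def2-TZVP//B3LYP-D3(BJ)/def2-SVP in the gas phase goes with the more positive charge on C2 at the transition state; in one further pair the barrier differs though that charge does not.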